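What bonds have to be made and broken between the labelled atoms in `CCC(=O)[N-:7][N+:1](C)=[CH2:3].C1CC1[C:8]#[CH:6]>>CCC(=O)[N:7]1[N:1](C)[CH2:3][C:8](C2CC2)=[CH:6]1`, and what does the barrier of this step say about a further step of its class?

The step drawn here, read from left to right, is a 1,3-dipolar cycloaddition of an azomethine imine to an alkyne.

Two bonds form, C3-C8 and N7-C6, and no atom leaves either molecule. C3-N1 drops to a single bond, and the triple bond C8-C6 becomes a double bond. The first reactant is an open chain with three reacting atoms, C3, N1 and N7. C3 is a methylene end. N1 bears the formal positive charge and a methyl group. N7 bears the formal negative charge and a propanoyl group, whose carbonyl carbon is bonded directly to it. The second reactant is a terminal alkyne: C6 carries one hydrogen, and C8 carries a cyclopropyl group. The product is a neutral molecule with a five-membered ring made up of N7, N1, C3, C8 and C6.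

Each barrier stands above the separated molecules; no structure was relaxed in a solvent model: each such model acts on the gas-phase geometries as they are; the barriers told here are electronic energies, all at B3LYP-D3(BJ)/def2-SVP. For this step a barrier of 10.4 kcal/mol in a conductor-like polarizable continuum model of acetonitrile stands beside one of 10.0 kcal/mol in the SMD (solvation model based on density) continuum model of acetonitrile; that makes a shift of -0.4 kcal/mol. Looking at all 207 counted steps of this class, eight of ten shifts lie from -1.3 kcal/mol to -0.3 kcal/mol, around a median of -0.7 kcal/mol; this step belongs to those counted and lies within that span. With a further step of the class in view, the barrier in the conductor-like model of acetonitrile less 0.7 kcal/mol serves as the estimate of the one in the SMD model of acetonitrile; the margin on that is 0.6 kcal/mol (so far does the span reach from its median); no error of a continuum model is in that margin, only the spread of the shift; the margin of this class is larger than half of its median shift (0.6 kcal/mol against 0.7 kcal/mol): in eight of ten counted steps the barrier shifts the same way, by -1.3 kcal/mol at one end and -0.3 kcal/mol at the other. With this step's own numbers the rule reads 10.4 kcal/mol less 0.7 kcal/mol, or 9.7 kcal/mol; computed in the SMD model of acetonitrile, the barrier is 10.0 kcal/mol, so that 0.3 kcal/mol lies between the two, inside the margin; without the 0.7 kcal/mol of the rule the gap is 0.4 kcal/mol.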